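`CC/[CH:8]=[N+:6](/C)[O-:1].C[C:2]#[C:7]C(F)(F)F>>CC[C@@H:8]1[N:6](C)[O:1][C:2](C)=[C:7]1C(F)(F)F`

`CC/[CH:8]=[N+:6](/C)[O-:1].CO[C:7]#[C:2]C>>CC[C@H:8]1[N:6](C)[O:1][C:2](C)=[C:7]1OC`

Taken from left to right as drawn, the one reaction is a 1,3-dipolar cycloaddition of a nitrone to an alkyne and so is the other.

The trifluoromethyl member and the methoxy member share one reactant, a nitrone with the double bond C8-N6, a positive formal charge on N6 and a negative formal charge on O1; C8 carries an ethyl group and a hydrogen, and N6 carries a methyl group. The left-hand side of each reaction also holds an alkyne with the triple bond C7-C2, and C2 carries a methyl group. The right-hand side of each reaction is one molecule with a ring of five atoms: O1, C2, C7, C8 and N6. Two bonds form, C8-C7 and O1-C2. C8-N6 drops to a single bond, and the triple bond C7-C2 drops to a double bond. The formal charges on N6 and O1 are gone from the right-hand side. The one group that is changed is the substituent on C7: a trifluoromethyl group, bound through its carbon, in the trifluoromethyl member, and a methoxy group, bound through its oxygen, in the methoxy member. On each side this group sits on an atom whose bonds change: C7 is an end of the triple bond on the left-hand side and a ring atom bonded to C2 and C8 on the right-hand side.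

Two reaction energies within 1.0 kcal/mol of each other are too close to call; otherwise the more negative one is named as the lower; the four numbers rest on the structures optimised at B3LYP-D3(BJ)/def2-SVP, on which the harmonic frequencies are computed at the same level; one definition serves both members: right-hand side less left-hand side, taken between the separate, relaxed molecules of the two sides; the level B3LYP-D3(BJ)/def2-SVP and the gas phase are common to the four reaction energies; free energy is meant at 298.15 K, with each molecule as an ideal gas at 1 atm; a product that is one molecule has less free motion than the two reactants had, and only the free energy counts that loss of entropy. The reaction energies in electronic energy are -56.5 kcal/mol (the trifluoromethyl member) and -52.6 kcal/mol (the methoxy member); the trifluoromethyl member's reaction energy is the lower of the two, by 3.9 kcal/mol. The trifluoromethyl member has a reaction energy of -38.6 kcal/mol in free energy, the methoxy member one of -35.3 kcal/mol; the trifluoromethyl member's reaction energy is the lower of the two, by 3.3 kcal/mol. The difference, the methoxy member's reaction energy less the trifluoromethyl member's, is itself a reaction energy: that of a formal exchange, the methoxy member's reaction run forwards and the trifluoromethyl member's run backwards. Between electronic energy and free energy the shifts in reaction energy are +17.9 kcal/mol for the trifluoromethyl member, +17.3 kcal/mol for the methoxy member; the difference between the two changes by 0.6 kcal/mol, from +3.9 kcal/mol to +3.3 kcal/mol. In this class, where 299 pairs of 305 reactions are counted, the median shift of a reaction energy is 16.8 kcal/mol in size, the median change of a difference 0.5 kcal/mol; eight in ten differences change by 1.1 kcal/mol or less; ranking is possible in electronic energy for 191 pairs: in free energy the ranking comes out the same in 175, opposite in none, too close to call in 16; this pair is part of that count. If the pair is a new one of this class, estimate the difference in free energy by the one in electronic energy; eight times out of ten the two lie within 1.1 kcal/mol; in 175 of the 191 ranked pairs the lower member stays the same; the 0.5 kcal/mol of a difference compares with 16.8 kcal/mol for a reaction energy on its own: at least double; the accuracy of the harmonic treatment is not what these counts test. Held against that rule, this pair's difference changes by 0.6 kcal/mol, within the rule's 1.1 kcal/mol; and the trifluoromethyl member keeps the lower reaction energy from electronic energy to free energy.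

How often such an estimate holds was counted on some computed cases of the class; for further cases it may hold less often.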